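`N[C:1](N[C:9](=O)[O:3]O)=[O:2]`

C1-O3, C9-O2, C9-O3 and C1-O2: which of these bonds are made, and which are broken, in `N[C:1](N[C:9](=O)[O:3]O)=[O:2]>>N[C:1]1([O:3]O)N[C:9](=O)[O:2]1`?

Two carbon-oxygen bonds form, a carbon-oxygen bond breaks and a carbon-oxygen double bond becomes a single bond: this pattern the step shares with the other members of its class, steps that start from one molecule, all from two public data sets, all recomputed alike. Membership goes by the changing bonds and by which of them share an atom, not by what else the molecule bears; the largest member has 10 non-hydrogen atoms.

What do the reacting atoms carry in the reactant? It is one open chain with two carbonyl carbons, C1 and C9, joined through a nitrogen that bears one hydrogen. C1 bears an amino group and that bridging nitrogen, and it is doubly bonded to O2. C9 bears the bridging nitrogen, an unlabelled carbonyl oxygen and O3. O3 in turn carries a hydroxyl oxygen, and this peroxy group ends the chain.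

Which atom changes partner? O3 does: C9-O3 breaks and C1-O3 forms, and its hydroxyl oxygen stays on it. O2 gains a second partner: C9-O2 forms and C1-O2 drops to a single bond. At the saddle point the reacting atoms C1, O2, C9 and O3 form a ring of four atoms.

What is new in the product? A four-membered ring closes through C1, the nitrogen, C9 and O2. C1 now has four single bonds: to the amino group, the ring nitrogen, O2 and, through O3, a hydroperoxy group. C9 now bears O2 beside the ring nitrogen and its carbonyl oxygen.

Geometries from B3LYP-D3(BJ)/def2-SVP; on them electronic energies in the gas phase, barriers from the minimum at the reactant end of the path. From M06-2X/def2-TZVP to ωB97M-V/def2-TZVP this step's barrier goes from 76.5 kcal/mol to 72.1 kcal/mol: by -4.4 kcal/mol. Eight of ten of the 72 steps of its class computed alike show a move between -3.9 kcal/mol and -2.4 kcal/mol, with a median of -3.0 kcal/mol: this step lies under the lower end of that span. Take the barrier at M06-2X/def2-TZVP of a next step computed alike and add the median of its class; the barrier at ωB97M-V/def2-TZVP should lie within 0.9 kcal/mol of that: the sum lay that near in eight of ten or more of the steps counted. If nothing is added, this step's barrier at M06-2X/def2-TZVP is 4.4 kcal/mol off the one at ωB97M-V/def2-TZVP; the sum with the median, 73.5 kcal/mol, is 1.4 kcal/mol off, outside the allowance. This step is itself among the 72 steps counted.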